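The bonds to be made and broken carry their atom labels in `[CH:5]#[N+:9][CH2-:3].COC[CH:2]=[CH2:1]>>COC[C@H:2]1[CH:5]=[N:9][CH2:3][CH2:1]1`. As drawn, from left to right, this step is a 1,3-dipolar cycloaddition of a nitrile ylide to an alkene. Two bonds are new on the product side, C5-C2 and C3-C1. No bond is lost outright; C2-C1, the double bond of the alkene, drops to a single bond. On the left stands the ylide `[CH:5]#[N+:9][CH2-:3]`, a chain of three heavy atoms with N9 between C5 and C3. N9 carries the formal plus charge and C3 the formal minus charge. C5 bears one hydrogen, C3 two. The partner is allyl methyl ether, `[CH2:1]=[CH:2]COC`. C1 is the methylene end of the alkene, and C2 bears one hydrogen and the methoxymethyl group. On the right stands `COC[C@H:2]1[CH:5]=[N:9][CH2:3][CH2:1]1`, a five-membered cyclic imine with no formal charges. The carbon-nitrogen triple bond of the ylide appears there as the double bond of the imine. C2 is a stereocentre as drawn. The energies are electronic, in the gas phase; a reaction energy is the difference between the separate, relaxed molecules of the two sides; only the level of the energy changes: the geometries are those of B3LYP-D3(BJ)/def2-SVP. The reaction energy of this step is -73.9 kcal/mol at M06-2X/def2-TZVP, -77.3 kcal/mol at ωB97M-V/def2-TZVP; the shift is -3.4 kcal/mol. Among the 262 steps counted for this class, the shift has a median of -3.8 kcal/mol, eight of ten from -4.3 kcal/mol to -3.4 kcal/mol; this step is among those counted and lies at the upper end of that span. Given a further step of the class, take 3.8 kcal/mol off the value at M06-2X/def2-TZVP, and the result estimates its reaction energy at ωB97M-V/def2-TZVP, with a margin of 0.5 kcal/mol (how far the span above reaches from its median); such a margin covers the move from one level to the other and says nothing of the error left at the second. Worked on this step, -73.9 kcal/mol less 3.8 kcal/mol makes -77.7 kcal/mol, against -77.3 kcal/mol at ωB97M-V/def2-TZVP; the difference, 0.4 kcal/mol, is inside the margin.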